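Start with what is drawn: `CO[C:1]([O:4][C@H:5](c1ccccn1)[CH:3]=[CH2:2])=[CH2:7]`. C5 carries a pyridine ring, attached through the ring carbon next to nitrogen, and it also holds O4 and the vinyl group made up of C3 and C2. O4 leads on to C1, and C1 carries a methoxy group and a terminal methylene, C7. Count along the chain from C7 through C1, O4, C5 and C3 to C2 and you get six atoms, with a carbon-carbon double bond at each end. C5 is a stereocentre, and the paths are drawn from both mirror forms of the reactant: the chair E-alkene and boat Z-alkene paths from one, the chair Z-alkene and boat E-alkene paths from the other. That choice of mirror image is arbitrary, since either enantiomer can take any of these paths.

The reaction as drawn is `CO[C:1]([O:4][C@H:5](c1ccccn1)[CH:3]=[CH2:2])=[CH2:7]>>CO[C:1](=[O:4])[CH2:7][CH2:2]/[CH:3]=[CH:5]/c1ccccn1`. C7-C2 forms and O4-C5 breaks. C1-O4 rises to a double bond, and C5-C3 rises to a double bond as well. C7-C1 drops to a single bond, and C3-C2 drops to a single bond. The ester group ends up at C1, and the new alkene, between C3 and C5, carries the pyridine ring. The product comes in two forms, the E-alkene `COC(=O)CC/C=C/c1ccccn1` and the Z-alkene `COC(=O)CC/C=C\c1ccccn1`.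

All four paths make and break the same bonds. What separates them is a name in two parts. At the transition state the reacting atoms form a ring of six atoms, and that ring lies roughly as in the chair form of cyclohexane or as in its boat form. The other part of the name is the alkene that comes out. That gives the chair E-alkene path, the chair Z-alkene path, the boat E-alkene path and the boat Z-alkene path.

The forecaster reasoned that the chair should be preferred, since the boat would suffer eclipsing along the forming and breaking bonds and a flagpole contact between the two ends of the ring. The forecaster reasoned that a pseudo-equatorial pyridine ring on C5 would lead to the E-alkene and that a pseudo-axial one would lead to the Z-alkene. The forecaster thought that a pseudo-axial ring in the chair would run into C7 and C1 across the ring. It expected that this contact would put the chair Z-alkene path above the chair E-alkene path but still below both boat paths. The forecaster judged that the boat Z-alkene path would bring the pyridine ring up against the flagpole contact near C7 and C1. The forecaster expected that the barriers would rise in this sequence: chair E-alkene path, chair Z-alkene path, boat E-alkene path, boat Z-alkene path.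

What follows is electronic energy at ωB97M-V/def2-TZVP on geometries from B3LYP-D3(BJ)/def2-SVP in the gas phase, with each barrier counted from the reactant at its lowest located minimum, wherever nothing else is named. The blind forecast that the barriers would rise in the order the chair E-alkene path, the chair Z-alkene path, the boat E-alkene path and the boat Z-alkene path does not hold: in rising order of the barrier in electronic energy above the reactant at its lowest located minimum at ωB97M-V/def2-TZVP//B3LYP-D3(BJ)/def2-SVP in the gas phase: the chair E-alkene path, 23.3 kcal/mol; the boat E-alkene path, 24.7 kcal/mol; the chair Z-alkene path, 26.3 kcal/mol; the boat Z-alkene path, 28.1 kcal/mol.

On the E-alkene pair, the chair E-alkene path is favoured over the boat E-alkene path, of the paths computed. In numbers, the barrier in electronic energy above the reactant at its lowest located minimum at ωB97M-V/def2-TZVP//B3LYP-D3(BJ)/def2-SVP in the gas phase of the chair E-alkene path lies 1.4 kcal/mol below that of the boat E-alkene path. Keeping to the chair, the barrier in electronic energy above the reactant at its lowest located minimum at ωB97M-V/def2-TZVP//B3LYP-D3(BJ)/def2-SVP in the gas phase of the chair Z-alkene path lies 3.0 kcal/mol above that of the chair E-alkene path. The whole series spans a range of 4.8 kcal/mol between the lowest and the highest value of the barrier in electronic energy above the reactant at its lowest located minimum at ωB97M-V/def2-TZVP//B3LYP-D3(BJ)/def2-SVP in the gas phase in the series.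

Now the transition states themselves. The charges are IAO charges and the bond orders are of Wiberg's kind, in the IAO basis, at B3LYP-D3(BJ)/def2-SVP. Look at the new carbon-carbon bond. In rising order of the length of C7-C2 at the transition state: the chair E-alkene path, 2.63 Å, and the chair Z-alkene path, 2.64 Å, about the same; the boat Z-alkene path, 2.73 Å; the boat E-alkene path, 2.77 Å. The carbon-oxygen bond that is breaking shows O4-C5 measuring 1.87 Å at the transition state of the chair E-alkene path and O4-C5 measuring 1.85 Å at the transition state of the chair Z-alkene path. On the boat side, the calculation has O4-C5 measuring 1.88 Å at the transition state of the boat E-alkene path and O4-C5 measuring 1.88 Å at the transition state of the boat Z-alkene path.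

How far has each bond come? At the transition state of the chair E-alkene path, O4-C5 is further along than C7-C2, and O4-C5 is further along than C7-C2 at the transition state of the chair Z-alkene path. On the boat side, at the transition state of the boat E-alkene path, O4-C5 is further along than C7-C2, and O4-C5 is further along than C7-C2 at the transition state of the boat Z-alkene path. The transition state is early in all four paths.

And the C7-C2 distance at the transition state, does it go along with the barrier?

Among the four paths, in three of the five pairs that differ in both, the lower barrier in electronic energy above the reactant at its lowest located minimum at ωB97M-V/def2-TZVP//B3LYP-D3(BJ)/def2-SVP in the gas phase goes with the shorter C7-C2 distance at the transition state, in the other two with the longer: the two do not go one way together; in one further pair the barrier differs though that distance does not.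

Now the reaction energies. In rising order of the reaction energy in electronic energy between the reactant and the product, each at its lowest located minimum at ωB97M-V/def2-TZVP//B3LYP-D3(BJ)/def2-SVP in the gas phase: the boat E-alkene path, -38.5 kcal/mol, and the chair E-alkene path, -38.5 kcal/mol, about the same; the boat Z-alkene path, -36.5 kcal/mol, and the chair Z-alkene path, -36.5 kcal/mol, about the same.

Does the reaction energy go along with the barrier here?

Among the four paths, in every pair that differs in both, the lower barrier in electronic energy above the reactant at its lowest located minimum at ωB97M-V/def2-TZVP//B3LYP-D3(BJ)/def2-SVP in the gas phase goes with the lower reaction energy between the reactant and the product, each at its lowest located minimum; in two further pairs the barrier differs though the reaction energy does not.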